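`CC[C:4](=[O:3])[CH-:6][N+:5]#[C:9]c1c(F)c(F)c(F)c(F)c1F>>CC[c:4]1[o:3][c:9](-c2c(F)c(F)c(F)c(F)c2F)[n:5][cH:6]1`

`CC[C:4](=[O:3])[CH-:6][N+:5]#[C:9]c1ccccc1OC>>CC[c:4]1[o:3][c:9](-c2ccccc2OC)[n:5][cH:6]1`

Taken from left to right as drawn, each of the two reactions is a ring closure of a C-acyl nitrile ylide to an oxazole.

The single change between the two structures is the group on C9. In the pentafluorophenyl member it is a benzene ring with fluorine on each of its five free carbons. In the 2-methoxyphenyl member it is a benzene ring with one methoxy group, on the ring carbon next to the one bonded to C9, and hydrogen on the other four.

On the left-hand side of each reaction stands an open chain. C4 carries an ethyl group and a double bond to O3, and it is joined to C6, which has one hydrogen and the negative charge. C6 is joined to N5, which has the positive charge and a triple bond to C9. On the right-hand side stands a five-membered ring of C4, O3, C9, N5 and C6, with no formal charges.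

For both members the right-hand side has one new bond, C9-O3, which closes the ring, and no link between two atoms is gone. With the ring drawn in alternating single and double bonds, C4-O3 drops to a single bond, C6-C4 rises to a double bond, and C9-N5 drops from a triple to a double bond.

The changed group sits directly on C9 on both sides: the end of the chain on the left, the ring atom between O3 and N5 on the right. The fluorines and the methoxy group stand out on that benzene ring, away from the atoms whose bonds change.

The reaction energies compared come from the single level B3LYP-D3(BJ)/def2-SVP, for the gas phase; structures are not part of the comparison: reactants and products are those of B3LYP-D3(BJ)/def2-SVP, and so are the harmonic frequencies; for both members the reaction energy is taken between the reactant and the product, each at its lowest located minimum, right-hand side less left-hand side; a difference of 1.0 kcal/mol or less is too close to call; above that, the lower reaction energy is the more negative or less positive one; the conditions behind a free energy are an ideal gas at 1 atm for each molecule, and 298.15 K.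

In electronic energy, -38.4 kcal/mol is computed as the reaction energy of the pentafluorophenyl member, -37.0 kcal/mol as that of the 2-methoxyphenyl member: the pentafluorophenyl member is lower in reaction energy by 1.4 kcal/mol.

The reaction energies in free energy are -35.0 kcal/mol (the pentafluorophenyl member) and -31.9 kcal/mol (the 2-methoxyphenyl member): a difference of 3.1 kcal/mol, and the pentafluorophenyl member lies lower.

The 2-methoxyphenyl member's reaction energy less the pentafluorophenyl member's equals the energy of an exchange on paper, in which the 2-methoxyphenyl member's reaction runs forwards and the pentafluorophenyl member's backwards.

Between electronic energy and free energy the shifts in reaction energy are +3.4 kcal/mol for the pentafluorophenyl member, +5.1 kcal/mol for the 2-methoxyphenyl member; with its sign, the difference is +1.4 kcal/mol before and +3.1 kcal/mol after the change, 1.7 kcal/mol apart.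

The count for this class covers 40 pairs built from 41 reactions: this change of the kind of energy shifts a reaction energy by 4.3 kcal/mol and the difference within a pair by 0.7 kcal/mol, median sizes; in eight pairs out of ten the difference changes by at most 1.2 kcal/mol; of 29 pairs with a lower member in electronic energy, that member is still the lower in free energy in 23, the other one in none, and the call is too close in 6; this pair is one of the pairs counted for the class.

In the case of one more pair from this class, carry the difference in electronic energy over unchanged; eight times out of ten the difference in free energy lies within 1.2 kcal/mol of that; the lower member stays the lower in 23 of 29 pairs that can be ranked; one reaction energy alone shifts by 4.3 kcal/mol in the median, at least double the 0.7 kcal/mol of a difference; the counts compare one setting with the other and give no verdict on the harmonic treatment.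

In this pair the difference changes by 1.7 kcal/mol, outside the rule's 1.2 kcal/mol; in electronic energy as in free energy, the lower reaction energy belongs to the pentafluorophenyl member.

How often such an estimate holds was counted on some computed cases of the class; for further cases it may hold less often.

B3LYP-D3(BJ)/def2-SVP puts the electronic reaction energies too high: on the same geometries ωB97M-V/def2-TZVP gives -47.0 kcal/mol for the pentafluorophenyl member and -45.2 kcal/mol for the 2-methoxyphenyl member.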